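Begin with what the drawing shows, and take nothing further on trust. Here are the two reactions, the oxazol-2-yl member and then the ethoxy member: `CN(C)C(=O)[CH:5]=[N+:9]=[N-:3].c1coc(C[C:7]#[CH:4])n1>>CN(C)C(=O)[C@@H:5]1[N:9]=[N:3][C:7](Cc2ncco2)=[CH:4]1` and `CN(C)C(=O)[CH:5]=[N+:9]=[N-:3].CCOC[C:7]#[CH:4]>>CCOC[C:7]1=[CH:4][C@@H:5](C(=O)N(C)C)[N:9]=[N:3]1`. The diazo compound `CN(C)C(=O)[CH:5]=[N+:9]=[N-:3]` is common to both. Its dimethylamide group sits on C5, the carbon that bonds to C4. Two bonds form: C5-C4 and N3-C7. Each alkyne has a hydrogen on C4, its terminal carbon, and a methylene on C7, its internal carbon. That methylene is common to both as well. What it carries is the one change: an oxazol-2-yl ring in `[CH:4]#[C:7]Cc1ncco1`, an ethoxy group in `[CH:4]#[C:7]COCC`. The changed group stands further off, with the methylene lying between it and C7. Each product has a ring of five atoms: C5, N9, N3, C7 and C4. C5-N9 drops to a single bond. C4-C7 is triple in the alkyne and double in the ring.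

What can a change this far from the reacting atoms do to the barrier? The forecaster reasoned that neither group would be conjugated with the triple bond. It expected only a weak inductive pull through the methylene. It thought the oxazole ring would withdraw somewhat more strongly than the ether oxygen. In the forecaster's view the oxazol-2-yl member would have a marginally lower barrier. The forecaster concluded that the saturated carbon would insulate the group and that the two barriers would come out about the same.

For the energies, unless something else is named, an energy here is an electronic energy at ωB97M-V/def2-TZVP on geometries from B3LYP-D3(BJ)/def2-SVP in the gas phase and a barrier is counted from the separated molecules. The blind forecast that the two barriers would come out about the same does not hold: the barrier in electronic energy above the separated molecules at ωB97M-V/def2-TZVP//B3LYP-D3(BJ)/def2-SVP in the gas phase for the ethoxy member, 20.0 kcal/mol, is higher than that for the oxazol-2-yl member, 18.5 kcal/mol. How far apart do the two barriers lie? The barrier in electronic energy above the separated molecules at ωB97M-V/def2-TZVP//B3LYP-D3(BJ)/def2-SVP in the gas phase of the oxazol-2-yl member lies 1.5 kcal/mol below that of the ethoxy member. On the size of that difference, the blind forecast of 0.5 kcal/mol for the gap between the two barriers in electronic energy above the separated molecules at ωB97M-V/def2-TZVP//B3LYP-D3(BJ)/def2-SVP in the gas phase came out 1.0 kcal/mol too small.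

A barrier says nothing by itself about the structure at its top, and that has to be looked at next. At the transition state of the oxazol-2-yl member the reacting atoms form a ring of five atoms, and the arrangement is s-trans, with the oxygen of the carbonyl group on C5 on the side away from the double bond C5-N9. The ethoxy member shows a ring of five atoms and the s-trans arrangement. The changed group hangs on C7 through its methylene. The bond to ask about is N3-C7, then C5-C4, then how evenly the two change. For the bonds, bond orders are Wiberg bond orders in the IAO basis, at B3LYP-D3(BJ)/def2-SVP. In the calculation, the two members are about the same in the mean share of their change in bond order that the two forming bonds have made, the share of its change in bond order that C5-C4 has made, the share of its change in bond order that N3-C7 has made and the synchronicity, all at the transition state. Where on the path does the saddle point stand? The transition state is early in both members.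

Where does the step end? The reaction energy in electronic energy between the separate, relaxed molecules of the two sides at ωB97M-V/def2-TZVP//B3LYP-D3(BJ)/def2-SVP in the gas phase for the ethoxy member, -52.0 kcal/mol, and that for the oxazol-2-yl member, -52.7 kcal/mol, are about the same. One doubt remains: how far does the difference in barrier hang on the method? The barrier in electronic energy above the separated molecules at B3LYP-D3(BJ)/def2-SVP in the gas phase for the oxazol-2-yl member, 12.3 kcal/mol, is lower than that for the ethoxy member, 15.0 kcal/mol.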